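A: Start from the drawing, `C[c:7]1cc(N)[cH:6][nH:2]1`. It is a five-membered ring with one nitrogen. N2 carries a hydrogen of its own and has two ring carbons as neighbours, C6 and C7. C7 bears the methyl group. C6 bears H6, and the ring carbon next to C6 bears the amino group.

B: And the other end of the step?

A: `C[C:7]1=CC(N)=[C-:6][NH2+:2]1`. H6 has left C6 and sits on N2. In bond terms, C6-H6 breaks and N2-H6 forms. The two atoms between which H6 moves are directly bonded neighbours in the ring.

B: Formal charges?

A: The reactant is drawn with none. In the product N2 holds two hydrogens and is drawn with a positive charge, while C6 has no hydrogen and is drawn with a negative charge. The methyl and amino groups stay where they were.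

B: Then what is open is a matter of numbers. How high is the barrier for moving H6 across? What separates the two minima in energy? And how does each answer depend on the level named beside it?

A: One convention before any energy: what follows is electronic energy at B3LYP-D3(BJ)/def2-SVP in the gas phase wherever nothing else is named, with each barrier counted from the minimum at the reactant end of the path. The saddle point and both minima were optimised there, and every other level is a single point on those structures.

B: Barriers, then, going through the levels by name.

A: For the transfer of H6, with the saddle point and the minima on both sides kept as optimised at B3LYP-D3(BJ)/def2-SVP, the barrier in electronic energy above the minimum at the reactant end of the path in the gas phase comes to 88.3 kcal/mol at B3LYP-D3(BJ)/def2-SVP, 88.7 kcal/mol at B3LYP/def2-SVP, 85.9 kcal/mol at M06-2X/def2-TZVP and 84.9 kcal/mol at ωB97M-V/def2-TZVP.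

B: Now the reaction energies, in the same order.

A: Between `Cc1cc(N)c[nH]1` and `CC1=CC(N)=[C-][NH2+]1` the geometry's own level yields a reaction energy in electronic energy between the minima at the two ends of the path at B3LYP-D3(BJ)/def2-SVP in the gas phase that comes to 78.4 kcal/mol. Next to it stands a reaction energy in electronic energy between the minima at the two ends of the path at B3LYP/def2-SVP//B3LYP-D3(BJ)/def2-SVP in the gas phase that comes to 78.9 kcal/mol.

B: And the two single points in the other basis set?

A: One of them returns a reaction energy in electronic energy between the minima at the two ends of the path at M06-2X/def2-TZVP//B3LYP-D3(BJ)/def2-SVP in the gas phase that comes to 74.4 kcal/mol. The other has a reaction energy in electronic energy between the minima at the two ends of the path at ωB97M-V/def2-TZVP//B3LYP-D3(BJ)/def2-SVP in the gas phase that comes to 73.1 kcal/mol.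

B: Back to the barrier. Set each level against the one that supplied the structures. What is the shift in each case?

A: Same order again. Going from B3LYP-D3(BJ)/def2-SVP to B3LYP/def2-SVP//B3LYP-D3(BJ)/def2-SVP, in electronic energy in the gas phase, moves the barrier, counted from the minimum at the reactant end of the path, by 0.4 kcal/mol, which counts as about the same.

B: Then the second.

A: Going from B3LYP-D3(BJ)/def2-SVP to M06-2X/def2-TZVP//B3LYP-D3(BJ)/def2-SVP, in electronic energy in the gas phase, lowers the barrier, counted from the minimum at the reactant end of the path, by 2.4 kcal/mol.

B: And the remaining one?

A: Going from B3LYP-D3(BJ)/def2-SVP to ωB97M-V/def2-TZVP//B3LYP-D3(BJ)/def2-SVP, in electronic energy in the gas phase, lowers the barrier, counted from the minimum at the reactant end of the path, by 3.4 kcal/mol.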